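`C[C@@H]1C(=O)[NH:5][C@@H:6]1[CH3:9]`

C6 carries one hydrogen, H6, and one methyl group, whose carbon is C9, and the neighbouring nitrogen N5 carries a hydrogen and the carbonyl carbon of an amide: `C[C@@H]1C(=O)[NH:5][C@@H:6]1[CH3:9]>>C[C@@H]1C(=O)[NH+:5]=[C-:6]1.[CH4:9]`. What changes in this step is this: a carbon-hydrogen bond forms, a carbon-carbon bond breaks, a carbon-hydrogen bond breaks and a carbon-nitrogen single bond becomes a double bond; the class of this step holds steps that start from one molecule, taken from two public data sets and computed anew, that share one pattern of such changes with it. In the steps of one class the same bonds change and the same ones share an atom; the members have at most 10 non-hydrogen atoms. The reactant `C[C@@H]1C(=O)[NH:5][C@@H:6]1[CH3:9]` is a beta-lactam, a four-membered ring of N5, C6, the carbonyl carbon and a further carbon. That further carbon is bonded to C6 and bears a second methyl group and one hydrogen. The drawing gives C6 and this ring neighbour each a defined configuration, and the reactant carries no formal charge. One molecule enters the step and two come out of it. The C6-H6 bond breaks, the C9-C6 bond breaks, and the C9-H6 bond forms, which gives methane, `C`. The C6-N5 bond rises to a double bond. What is new in the ring product `C[C@H]1[C-:6]=[NH+:5]C1=O` is this carbon-nitrogen double bond: C6 now bears neither hydrogen nor methyl group and has a formal negative charge, while N5 has a formal positive charge and bears its hydrogen. Counted from the minimum at the reactant end of the path: electronic energies, gas phase, geometries from B3LYP-D3(BJ)/def2-SVP throughout. The barrier of this step: 87.3 kcal/mol at B3LYP/def2-SVP; 87.4 kcal/mol at B3LYP-D3(BJ)/def2-SVP; the move, +0.1 kcal/mol. Over 94 steps of the class, computed alike, that change has a median of 0.0 kcal/mol; its middle eight tenths run from -0.5 kcal/mol to +0.4 kcal/mol: this step lies inside that span. The class's median move is small, 0.0 kcal/mol, so it is the allowance that counts; for a next step of this class computed alike, add the class's median to its barrier at B3LYP/def2-SVP and allow 0.5 kcal/mol either way for the barrier at B3LYP-D3(BJ)/def2-SVP: of the steps counted, eight of ten or more bear that out. If nothing is added, this step's barrier at B3LYP/def2-SVP is 0.1 kcal/mol off the one at B3LYP-D3(BJ)/def2-SVP; once the median is added the distance is 0.1 kcal/mol (the sum: 87.3 kcal/mol): within the allowance. This step belongs to the 94 steps counted.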